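Start with what is on the page. I begin at the reactant end of the path, with the ring still closed: `CO[C@]1(C2OCCO2)C=CC1=O`. The step as drawn is `CO[C@:2]1(C2OCCO2)[CH:4]=[CH:6][C:7]1=O>>CO/[C:2](C1OCCO1)=[CH:4]\[CH:6]=[C:7]=O`. The step drawn here, read from left to right, is an electrocyclic ring opening of a cyclobutenone to a vinylketene.

Now I read the left side atom by atom. The ring of the cyclobutenone has four atoms. Its members are C2, C4, C6 and C7. C7 carries the carbonyl oxygen. C4 and C6 share the ring double bond, and each bears one hydrogen. C2 is bonded to C4 and C7 in the ring. It also bears a methoxy group and a side ring. That side ring has five atoms, two of them oxygen, and it stays untouched on both sides of the arrow.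

Then the right side. Nothing enters and nothing leaves: the atoms are the same. The four-membered ring is gone. One bond breaks, C7-C2. C7-C6 rises to a double bond. C4-C2 rises to a double bond. C6-C4 drops to a single bond. C7 ends up with double bonds to C6 and to its oxygen. C2 still bears the methoxy group and the side ring.

I write down what I do not yet know. How long is C7-C2 at points along the way? Where on the path does the transition state lie? How high does it stand? And where does the product end lie against the reactant end?

I need terms for the numbers. The bond orders are of Wiberg's kind, in the IAO basis. The level is B3LYP-D3(BJ)/def2-SVP in the gas phase and the energies are given in electronic energy, unless something else is named; a barrier is counted from the minimum at the reactant end of the path.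

The bond to watch is C7-C2, the one link that has to go. 3% into the stretch of the path in which the bonds change, the electronic energy at B3LYP-D3(BJ)/def2-SVP in the gas phase stands at 10.5 kcal/mol above the minimum at the reactant end of the path; C7-C2 is 1.68 Å long (bond order 0.83).

I stay with that bond and move on along the path. What does C7-C2 look like further on? 51% into that stretch the energy stands at 30.9 kcal/mol; C7-C2 is 2.04 Å long (bond order 0.50). At 51% of that stretch the path is not yet at its end: the energy there lies 42.3 kcal/mol above the minimum at the product end of the path. The calculation gives a reaction energy in electronic energy between the minima at the two ends of the path at B3LYP-D3(BJ)/def2-SVP in the gas phase that comes to -11.4 kcal/mol.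

Where does the transition state lie, and how high is it? The transition state comes at 60% of the stretch of the path in which the bonds change, and judged by how far the bond changes have come, the transition state is central. The path runs in one stage. The transition state carries a 32.1 kcal/mol barrier in electronic energy above the minimum at the reactant end of the path at B3LYP-D3(BJ)/def2-SVP in the gas phase. Beside it stands a 34.9 kcal/mol barrier in electronic energy above the minimum at the reactant end of the path at ωB97M-V/def2-TZVP//B3LYP-D3(BJ)/def2-SVP in the gas phase.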